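Faced with `C/[N:3]=[N+:6](\C)[N-:7]C(=O)C(F)(F)F.C[Se][CH:9]=[CH2:5]>>C[Se][C@H:9]1[N:7](C(=O)C(F)(F)F)[N:6](C)[N:3](C)[CH2:5]1`, the forecaster thought of a dipole of three nitrogen atoms whose two ends would behave differently. The step drawn here, read from left to right, is a 1,3-dipolar cycloaddition of an azimine to an alkene. Partner A is `C/[N:3]=[N+:6](\C)[N-:7]C(=O)C(F)(F)F`, which bears N3, N6 and N7, and partner B is `[CH2:5]=[CH:9][Se]C`, which bears C5 and C9. As drawn, N3 carries a methyl group, the central N6 carries a methyl group and the formal positive charge, and N7 carries the trifluoroacetyl group and the formal negative charge. C9 bears the methylseleno group, and C5 is the methylene end of the double bond. N3-C5 and N7-C9 are the two new bonds, and they close a ring of five atoms, three of nitrogen and two of carbon.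

The forecaster reasoned that the methylseleno group would donate into the double bond. That donation should make C5 the nucleophilic end and leave C9 as the carbon that could tolerate positive character. The main interaction should then be the filled orbital of the alkene giving into the empty orbital of the dipole. The forecaster argued that the trifluoroacetyl group would draw electron density toward its carbonyl oxygen and make N7 a weaker nucleophile. C9 would likewise be the less accessible and less nucleophilic carbon because it carried the selenium. The forecaster concluded that N3-C5 should be the shorter bond at the transition state and N7-C9 clearly the longer one. For the barrier, the forecaster pictured a high-energy, polarisable azimine meeting a well-matched partner, and it reasoned that the two should react readily. It judged that both forming bonds would still be long at the transition state and that the dipole would be only slightly bent. The transition state should therefore sit early on the path.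

In the calculation, the path runs in one stage, and the saddle point has a single imaginary frequency of 390i cm-1. Of the stretching of the two forming bonds in the imaginary mode, N3-C5 makes up 61%. For the bond from the methyl-bearing end of the dipole to the methylene carbon, the optimised saddle point has an N3-C5 distance of 2.00 Å at the transition state. The forecast of 2.15 Å for N3-C5 is 0.15 Å longer than the calculated value and counts as a hit. The bond from the acylated nitrogen to the selenium-bearing carbon stands at an N7-C9 distance of 2.21 Å. The forecast of 2.45 Å for N7-C9 is 0.24 Å longer than the calculated value. The closed ring has an N3-C5 distance of 1.46 Å at the product end of the path and an N7-C9 distance of 1.47 Å.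

How far have the bonds come at the saddle point? Bond orders are Wiberg bond orders in the IAO basis and charges are IAO charges, at B3LYP-D3(BJ)/def2-SVP. The forming pair shows N3-C5 with a bond order of 0.47 at the transition state and N7-C9 with a bond order of 0.32. Inside the two partners stand N3-N6 with a bond order of 1.28, C5-C9 with a bond order of 1.45 and N6-N7 with a bond order of 1.19. N3-C5 has covered 46% of the way to its product bond order, and N7-C9 has covered 32% of the way to its product bond order. The two forming bonds have made 39% of their change in bond order on average, and the structure carries a synchronicity of 0.82 at the transition state. The blind forecast that the transition state would be early holds: the transition state is early.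

Next comes the flow of charge between the partners. Partner B has given up 0.11 e of charge at the transition state, and partner A has taken up 0.11 e of charge at the transition state. Atom N3 shows -0.22 e on N3 at the reactant end of the path and then -0.18 e on N3 at the transition state. Atom N7 shows -0.33 e on N7 at the reactant end of the path and then -0.26 e on N7 at the transition state. Among the frontier orbitals stand the HOMO of partner B at -5.7 eV at B3LYP-D3(BJ)/def2-SVP and the LUMO of partner A at -2.3 eV at B3LYP-D3(BJ)/def2-SVP. The gap from the HOMO of partner B to the LUMO of partner A at B3LYP-D3(BJ)/def2-SVP, 3.3 eV, is smaller than the gap from the HOMO of partner A to the LUMO of partner B at B3LYP-D3(BJ)/def2-SVP, 6.9 eV.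

The energies remain. The level is ωB97M-V/def2-TZVP//B3LYP-D3(BJ)/def2-SVP in the gas phase and the energies are given in electronic energy, unless something else is named; a barrier is counted from the complex of the two partners. Reshaping the dipole takes 13.7 kcal/mol of electronic energy to distort partner A into its transition-state shape at B3LYP-D3(BJ)/def2-SVP in the gas phase. Partner B needs 10.0 kcal/mol of electronic energy to distort partner B into its transition-state shape at B3LYP-D3(BJ)/def2-SVP in the gas phase. Against these costs stands an electronic interaction energy of -21.6 kcal/mol between the two distorted partners at the transition state at B3LYP-D3(BJ)/def2-SVP in the gas phase. The complete ring closure carries a -37.4 kcal/mol reaction energy in electronic energy between the minima at the two ends of the path at ωB97M-V/def2-TZVP//B3LYP-D3(BJ)/def2-SVP in the gas phase. The separated molecules give a 2.2 kcal/mol barrier in electronic energy above the separated molecules at B3LYP-D3(BJ)/def2-SVP in the gas phase. The climb from the complex comes out as a 16.2 kcal/mol barrier in electronic energy above the complex of the two partners at ωB97M-V/def2-TZVP//B3LYP-D3(BJ)/def2-SVP in the gas phase. The blind forecast of 13.0 kcal/mol for the barrier in electronic energy above the complex of the two partners at ωB97M-V/def2-TZVP//B3LYP-D3(BJ)/def2-SVP in the gas phase lies 3.2 kcal/mol under the calculated value.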